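The bonds to be made and broken can be read from the reaction as drawn, `COC(=O)c1ccc[c:1]([O:2]/[C:4](C(F)(F)F)=[N:7]/C)c1>>COC(=O)c1ccc[c:1]([N:7](C)[C:4](C(F)(F)F)=[O:2])c1`: C1-N7 forms and C1-O2 breaks. As drawn, from left to right, this step is a Chapman rearrangement.

The reactant, `C/[N:7]=[C:4](/[O:2][c:1]1cccc(C(=O)OC)c1)C(F)(F)F`, is built on a benzene ring with two substituents. C1 is the ring carbon that holds O2, and the methyl ester group stands on the ring carbon meta to C1. O2 joins C1 to C4. C4 bears the trifluoromethyl group and is double-bonded to N7, and N7 carries a methyl group. The product, `COC(=O)c1ccc[c:1]([N:7](C)[C:4](=[O:2])C(F)(F)F)c1`, keeps the ring, the methyl ester group, the trifluoromethyl group and the methyl group on N7. Both sides hold the same atoms, so nothing enters or leaves. C1 keeps its two ring neighbours and exchanges its third partner, O2 for N7. N7 has two neighbours in the reactant, C4 and the methyl carbon, and three in the product, where C1 joins them. O2 goes from two neighbours to one. C4 has three neighbours on both sides: O2, N7 and the carbon of the trifluoromethyl group. In the drawing, O2-C4 rises to a double bond and C4-N7 drops to a single bond.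

For the path between these two structures, energies are given in electronic energy at B3LYP-D3(BJ)/def2-SVP in the gas phase and a barrier is counted from the minimum at the reactant end of the path, unless something else is named. Bond orders are Wiberg bond orders in the IAO basis and charges are IAO charges. Along the path the bonds change in one stage.

The atoms to look at on the way are C1, N7 and O2. 1% of the way along the stretch of the path in which the bonds change, the electronic energy at B3LYP-D3(BJ)/def2-SVP in the gas phase lies 19.3 kcal/mol above the minimum at the reactant end of the path; C1-N7 measures 2.27 Å (bond order 0.05), C1-O2 measures 1.44 Å (0.91).

Where on the path does the transition state lie? The transition state comes at 47% of the stretch of the path in which the bonds change.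

How high does the transition state stand? The climb comes out as a 43.3 kcal/mol barrier above the minimum at the reactant end of the path, in electronic energy at B3LYP-D3(BJ)/def2-SVP in the gas phase. Beside it stands a 44.8 kcal/mol barrier above the minimum at the reactant end of the path, in electronic energy at ωB97M-V/def2-TZVP//B3LYP-D3(BJ)/def2-SVP in the gas phase.

How far have the two bonds at C1 changed at the transition state? The two forming and breaking bonds have made 47% of their change in bond order at the transition state, on average: by that measure (under 40% early, over 60% late) it is central; where it lies on the way, in per cent of the stretch, is another measure.

The next bonds to look at are C1-N7 and C1-O2. 51% of the way along the stretch of the path in which the bonds change, the electronic energy at B3LYP-D3(BJ)/def2-SVP in the gas phase lies 42.9 kcal/mol above the minimum at the reactant end of the path; C1-N7 measures 1.89 Å (bond order 0.52), C1-O2 measures 1.84 Å (0.44).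

From the point at 51% of that stretch the energy has 62.2 kcal/mol yet to fall to the minimum at the product end of the path. The calculation gives a reaction energy of -19.3 kcal/mol between the minima at the two ends of the path, in electronic energy at B3LYP-D3(BJ)/def2-SVP in the gas phase.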